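Exam question: trace the step `O=C(C(F)(F)F)/[CH:3]=[S+:4]/[O-:1].FC(F)(F)OC[C:6]#[CH:2]>>O=C(C(F)(F)F)[C@@H:3]1[S:4][O:1][CH:2]=[C:6]1COC(F)(F)F` along its path, from the reactant end to the product end, and give the position and the height of its transition state.

At the reactant end stand two separate molecules, `O=C(C(F)(F)F)/[CH:3]=[S+:4]/[O-:1]` and `FC(F)(F)OC[C:6]#[CH:2]`. The step drawn here, read from left to right, is a 1,3-dipolar cycloaddition of a sulfine (a thiocarbonyl oxide) to an alkyne. This sulfine has two forms, and this step starts from the one with the larger group on carbon across from the oxygen; its barrier and reaction energy count from that form alone.

In the sulfine, C3 carries one hydrogen and a carbonyl group that bears a trifluoromethyl group. C3 is double-bonded to S4, and S4 is joined to O1. S4 has the formal positive charge and O1 the formal negative charge. The three atoms C3, S4 and O1 make a chain with C3 and O1 as its ends. In the alkyne, C6 and C2 are joined by a triple bond. C2 is the terminal carbon and carries one hydrogen. C6 carries a methylene group, which leads through an oxygen to a trifluoromethyl group.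

Reading the two sides of the drawing against each other gives the bonds that change. Two bonds form. The new bond C3-C6 joins the carbon end of the chain to the substituted alkyne carbon, and the new bond O1-C2 joins the oxygen end to the terminal alkyne carbon. C3-S4 drops to a single bond, and the drawn product has a double bond at C6-C2. The formal charges on S4 and O1 are gone on the product side. The drawn product holds a five-membered ring, and its members are C3, S4, O1, C2 and C6. C3 keeps the carbonyl group and C6 keeps the methylene group.

These changes can now be followed in bond order and in energy. The bond orders are of Wiberg's kind, in the IAO basis. The setting, unless another is named: electronic energy, B3LYP-D3(BJ)/def2-SVP, the gas phase, with a barrier measured from the complex of the two partners. The path runs in one stage.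

Where on the path does the transition state lie? The transition state is reached at 38% of the stretch of the path in which the bonds change. How far have the two forming bonds come at that point? At the transition state the two forming bonds stand, on average, at 32% of their change in bond order; under 40% counts as early and over 60% as late, so it is early; the per cent of the stretch measures something else, the place on the way. How high does the transition state stand? The calculation arrives at a barrier that comes to 18.5 kcal/mol in electronic energy above the complex of the two partners at B3LYP-D3(BJ)/def2-SVP in the gas phase. Beside it stands a barrier that comes to 26.8 kcal/mol in electronic energy above the complex of the two partners at ωB97M-V/def2-TZVP//B3LYP-D3(BJ)/def2-SVP in the gas phase.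

Beyond the transition state, the atoms to look at are C3 and C6, and O1 and C2. Once 50% of the stretch of the path in which the bonds change lies behind, the electronic energy at B3LYP-D3(BJ)/def2-SVP in the gas phase has come to 15.7 kcal/mol above the complex of the two partners; C3-C6 measures 2.17 Å (bond order 0.47), O1-C2 measures 1.88 Å (0.56). Look again at C3-C6 and O1-C2. Once 97% of that stretch lies behind, the energy has come to -39.5 kcal/mol; C3-C6 measures 1.65 Å (bond order 0.93), O1-C2 measures 1.39 Å (1.05).

The path goes on beyond the point at 97% of that stretch: the energy there is still 15.9 kcal/mol above the minimum at the product end of the path. For the whole step the calculation gives a reaction energy that comes to -55.4 kcal/mol in electronic energy between the minima at the two ends of the path at B3LYP-D3(BJ)/def2-SVP in the gas phase. The def2-SVP basis is too small for the bonds of oxidised sulfur. B3LYP-D3(BJ)/def2-SVP puts this step's reaction energy too low: on the same geometries ωB97M-V/def2-TZVP gives -47.6 kcal/mol.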